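`C/[C:9]([CH3:1])=[CH:7]/[CH:3]=[N:4]/c1ccc(Cl)cc1`

I start with what is drawn. C9 carries two methyl groups, and C1 is the carbon of one of them. H1 sits on C1. C9 is double-bonded to C7, C7 is joined to C3, and C3 is double-bonded to N4. N4 carries a para-chlorophenyl ring.

The step as drawn is `C/[C:9]([CH3:1])=[CH:7]/[CH:3]=[N:4]/c1ccc(Cl)cc1>>C[C:9](=[CH2:1])/[CH:7]=[CH:3]\[NH:4]c1ccc(Cl)cc1`.

I read the changes off it. H1-C1 breaks. H1-N4 forms. C1-C9 rises to a double bond, and so does C7-C3. C9-C7 drops to a single bond, and so does C3-N4.

As drawn, from left to right, this step is a [1,5] sigmatropic shift of hydrogen from a methyl group, cis to the imine carbon and facing the lone pair of nitrogen, to the nitrogen of a 1-azadiene, giving a dienamine.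

What would one expect from these structures alone? The forecaster reasoned that no intermediate could be written between the two ends. It pictured the loss of H1 from C1 and its uptake at N4 as one smooth event. It concluded that the path should run in one stage through one transition state. The forecaster thought that transfers of this kind should be costly. It reasoned that the nitrogen end should be a better acceptor of hydrogen than a carbon end. It expected this shift to be a little cheaper than a carbon-to-carbon one. From this the forecaster inferred a figure for the barrier. The forecaster reasoned that one conjugated system of similar extent would replace another. It judged that the transition state should be central and that both bond changes should proceed together.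

I leave that there and walk the path.

The setting, unless another is named: electronic energy, B3LYP-D3(BJ)/def2-SVP, the gas phase, with a barrier measured from the minimum at the reactant end of the path. Charges are IAO charges and bond orders are Wiberg bond orders in the IAO basis.

I look at H1-N4 and H1-C1 on the way up. 26% of the way along the stretch of the path in which the bonds change, the electronic energy at B3LYP-D3(BJ)/def2-SVP in the gas phase lies 16.4 kcal/mol above the minimum at the reactant end of the path; H1-N4 measures 1.63 Å (bond order 0.15), H1-C1 measures 1.14 Å (0.77).

Where does the transition state lie? The transition state lies at 44% of the stretch of the path in which the bonds change. The blind forecast that the transition state would be central holds: judged by how far the bond changes have come at the transition state, 52% on average (under 40% early, over 60% late), the transition state is central; the per cent of the stretch says where it lies on the way, which is another measure.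

How do H1-C1 and H1-N4 stand at that saddle point? At the transition state, H1-C1 and H1-N4 are about equally far along. As to their sequence along the path, the blind forecast that the two bonds would change together along the path is left without a verdict here.

I commit to the next question, the form of the profile. The forecast that the path would run in one stage holds: the path runs in one stage.

How high is the pass? The calculation gives a 29.1 kcal/mol barrier at ωB97M-V/def2-TZVP//B3LYP-D3(BJ)/def2-SVP in the gas phase, in electronic energy, above the minimum at the reactant end of the path. Beside it stands a 25.4 kcal/mol barrier at B3LYP-D3(BJ)/def2-SVP in the gas phase, in electronic energy, above the minimum at the reactant end of the path. The blind forecast of 33.0 kcal/mol for the barrier in electronic energy above the minimum at the reactant end of the path at B3LYP-D3(BJ)/def2-SVP in the gas phase came out 7.6 kcal/mol too high.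

On the other side of the saddle point, I check H1-N4 and H1-C1 again. 95% of the way along the stretch of the path in which the bonds change, the electronic energy at B3LYP-D3(BJ)/def2-SVP in the gas phase lies 9.4 kcal/mol above the minimum at the reactant end of the path; H1-N4 measures 1.02 Å (bond order 0.82), H1-C1 measures 1.93 Å (0.06).

At 95% of that stretch the path is not yet at its end: the energy there lies 7.5 kcal/mol above the minimum at the product end of the path. The step has a reaction energy of 1.9 kcal/mol at B3LYP-D3(BJ)/def2-SVP in the gas phase, in electronic energy, between the minima at the two ends of the path.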